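`COC(OC)[CH2:4][C:7](C)(C)[N+:9](=[O:6])[O-:1]`

Three bonds are your business today, H4-O1, H4-C4 and C7-N9; find them in the reaction as drawn: `COC(OC)[CH2:4][C:7](C)(C)[N+:9](=[O:6])[O-:1]>>COC(OC)[CH:4]=[C:7](C)C.[N:9](=[O:6])[OH:1]`. As drawn, from left to right, this step is a five-centre loss of nitrous acid from a nitroalkane.

What do you have at the start? The reactant is a short carbon chain with a nitro group on C7. C7 carries two methyl groups, C4 and the nitro nitrogen N9. N9 bears a formal plus charge, with O6 drawn double and O1 drawn single with a formal minus charge. C4 is a methylene carbon, H4 is one of its two hydrogens, and its other neighbour is a carbon bearing two methoxy groups.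

Which atom takes H4? It is O1: H4-O1 forms, while H4-C4 breaks and C7-N9 breaks. What is new on the other side? C4-C7 rises to a double bond, with two methyl groups on C7 and one hydrogen on C4. The second product is nitrous acid, in which N9 is neutral and O1 bears the former H4.

Barriers from the reactant at its lowest located minimum, in electronic energy, in the gas phase, on geometries optimised at B3LYP-D3(BJ)/def2-SVP. This step's barrier reads 48.7 kcal/mol at M06-2X/def2-TZVP and 47.0 kcal/mol at ωB97M-V/def2-TZVP, a move by -1.7 kcal/mol. Over 94 steps of the class, computed alike, that change has a median of -1.5 kcal/mol; its middle eight tenths run from -1.8 kcal/mol to -1.0 kcal/mol: this step lies inside that span. What carries over to a next step computed alike is the barrier at M06-2X/def2-TZVP plus the class's median, with an allowance of 0.5 kcal/mol, as an estimate of the barrier at ωB97M-V/def2-TZVP: eight of ten or more of the counted steps lay inside. With no median added, this step's two barriers, 48.7 kcal/mol and 47.0 kcal/mol, are 1.7 kcal/mol apart; after the median is added the sum, 47.2 kcal/mol, stands 0.2 kcal/mol away, within the allowance. This step does not belong to the 94 steps counted.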